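Exam question: work through this step from its structures, `o1nc(c(S(=O)([CH:2]=[CH2:5])=O)[n+]1[O-])-c1ccccc1.C1CCCC[CH:3]1>>o1nc(c(S([CH:2][CH2:5][CH:3]2CCCCC2)(=O)=O)[n+]1[O-])-c1ccccc1`.

How high is the barrier to joining C3 of the cyclohexyl radical to C5 of the substrate?

What happens here is an attack of a carbon radical on the methylene end of an alkene that bears a sulfonyl group.

In the substrate, C2 and C5 are joined by a double bond. C2 bears the sulfonyl group and C5 is the methylene end. The sulfur of that group is bonded to a carbon of a five-membered ring made up of two carbons, two nitrogens and one oxygen. The neighbouring ring carbon bears a phenyl group, and the positively charged ring nitrogen bears an oxygen with a formal negative charge. In the cyclohexyl radical, C3 is the ring carbon with the unpaired electron.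

One bond forms, C5-C3, and none is drawn as breaking. C5-C2 turns into a single bond, and the unpaired electron of the product stands on C2, next to the sulfur.

How long are these two bonds at the saddle point? The optimised structure shows a C5-C3 distance of 2.32 Å in the transition structure, with C5-C2 at 1.35 Å in the transition state. What are these lengths to be set against? The double bond of the substrate appears as C5-C2 at 1.32 Å at the reactant end. The two bonds on the right of the arrow appear as C5-C3 at 1.55 Å in the path's last minimum and C5-C2 at 1.48 Å at the end of the path.

Now the energies: counting starts at the complex of both partners, with gas-phase free energy (low modes treated after Grimme, 1 atm and 298 K). Both geometries and energies were taken from OrbMol v2, a neural network potential. The calculation returns a 3.5 kcal/mol barrier. And the energy of the product side? The step comes out with a -20.8 kcal/mol reaction energy, from the first minimum to the last. The barrier starts from one arrangement and conformer of the partners, and a lower one is not ruled out. The potential was built to copy ωB97M-V/def2-TZVPD.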